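A methyl group and a phenyl ring with five fluorine atoms sit on the two ends of the double bond in `C[C:2]1=[C:4](c2c(F)c(F)c(F)c(F)c2F)[CH2:6]C[CH2:5]1`, a ring of five carbon atoms. The methyl group stands on C2, the fluorinated phenyl ring on C4. The methylene carbon C6 lies next to C4 and carries H6 as one of its two hydrogens; the methylene carbon C5 lies next to C2 and carries H5 in the same way. The remaining ring carbon, also a methylene, joins C5 to C6, so these two carbons are linked through it and each of them flanks one end of the double bond.

The step as drawn is `C[C:2]1=[C:4](c2c(F)c(F)c(F)c(F)c2F)[CH2:6]C[CH2:5]1>>C[C:2]1=[CH:5]C[CH:6]=[C:4]1c1c(F)c(F)c(F)c(F)c1F.[H][H]`. As drawn, from left to right, this step is a loss of dihydrogen from a five-membered ring (a 1,4-elimination across the ring).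

Reading the two sides against each other, H6-C6 and C5-H5 break and H6-H5 forms, so two bonds break and one forms, and H6 and H5, which start on two different carbons, leave as `[H][H]`. In the ring, C4-C2 drops to a single bond, while C6-C4 and C2-C5 rise to double bonds. The drawn product is `C[C:2]1=[CH:5]C[CH:6]=[C:4]1c1c(F)c(F)c(F)c(F)c1F`. C5 and C6 each keep one hydrogen there, the middle methylene keeps both of its own, and the methyl group and the fluorinated ring stay on C2 and C4.

For the path, energies are given in electronic energy at B3LYP-D3(BJ)/def2-SVP in the gas phase and a barrier is counted from the minimum at the reactant end of the path, unless something else is named. The bond orders are of Wiberg's kind, in the IAO basis.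

Where along the stretch does the transition state lie? The transition state is reached at 41% of the stretch of the path in which the bonds change. Look there at H6 and H5 and at the carbons C5 and C6 that hold them: once 41% of the stretch of the path in which the bonds change lies behind, the electronic energy at B3LYP-D3(BJ)/def2-SVP in the gas phase has come to 61.6 kcal/mol above the minimum at the reactant end of the path; H6-H5 measures 0.98 Å (bond order 0.49), H6-C6 measures 1.56 Å (0.40), C5-H5 measures 1.59 Å (0.38).

How high is that saddle point? The climb comes out as a barrier of 61.6 kcal/mol in electronic energy above the minimum at the reactant end of the path at B3LYP-D3(BJ)/def2-SVP in the gas phase. Beside it stands a barrier of 65.6 kcal/mol in electronic energy above the minimum at the reactant end of the path at ωB97M-V/def2-TZVP//B3LYP-D3(BJ)/def2-SVP in the gas phase.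

How far have H6-H5, H6-C6 and C5-H5 come by that point? The three forming and breaking bonds have made 55% of their change in bond order at the transition state, on average: by that measure (under 40% early, over 60% late) it is central; where it lies on the way, in per cent of the stretch, is another measure.

Do C5-H5 and H6-C6 change together, or does one of these two go in front? Along the path C5-H5 and H6-C6 change together, and C5-H5 and H6-C6 are about equally far along at the transition state. For the two bonds taken one at a time, C5-H5 has made half of its change by 36% of the stretch of the path in which the bonds change, and H6-C6 has made half of its change by 37% of that stretch. Along the path the bonds change in one stage.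

Now turn to H6-H5 again, with C6 and C5 beside it: once 99% of the stretch of the path in which the bonds change lies behind, the electronic energy at B3LYP-D3(BJ)/def2-SVP in the gas phase has come to 44.1 kcal/mol above the minimum at the reactant end of the path; H6-H5 measures 0.77 Å (bond order 0.93), H6-C6 measures 2.15 Å (0.04), C5-H5 measures 2.17 Å (0.04).

The path goes on beyond the point at 99% of that stretch: the energy there is still 11.8 kcal/mol above the minimum at the product end of the path. The calculation gives a reaction energy of 32.3 kcal/mol in electronic energy between the minima at the two ends of the path at B3LYP-D3(BJ)/def2-SVP in the gas phase.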